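`C[C:7](C)=[CH:6]/[N:3]=[C:9](/C)N`

Student: What does an amino group on C6, in place of hydrogen, do to this ring closure?

Tutor: Look at the ring of atoms in which the bonds change: C7, C6, N3 and C9, four atoms in all. The hydrogen member is `C[C:7](C)=[CH:6]/[N:3]=[C:9](/C)N>>C[C:7]1(C)[CH:6]=[N:3][C:9]1(C)N`. In the reactant these four atoms make an open chain with a double bond at either side. In the product C9-C7 is a new bond, and the chain has become a ring of four atoms. C7-C6 drops to a single bond, C6-N3 rises to a double bond, and C9-N3 drops to a single bond.

The amino member is `C[C:7](C)=[C:6](N)/[N:3]=[C:9](/C)N>>C[C:7]1(C)[C:6](N)=[N:3][C:9]1(C)N`. The one change is the group on C6. C6 is a ring atom, the direct neighbour of C7, and it belongs to two of the bonds that change order; it is not an atom of the new bond. Everything else, the two methyl groups on C7 and the methyl and amino groups on C9, is the same in both members.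

Three questions are open. How high is each barrier? How long is the forming bond at each saddle point? Where does each product stand in energy?

A word on conventions before any energy: the level is B3LYP-D3/TZVP in the gas phase and the energies are given in electronic energy, unless something else is named; a barrier is counted from the reactant as the data set optimised it on its own. The energies are the RGD1 data set's own, at B3LYP-D3/TZVP; the set assigned each saddle point to its reaction with a trained classifier and reports no path followed from any of them at a DFT level; bond orders and charges are ours, at B3LYP-D3(BJ)/def2-SVP on the data set's geometries. How far a bond has changed rests on bond orders, and bond orders are Wiberg bond orders in the IAO basis, at B3LYP-D3(BJ)/def2-SVP on the data set's geometries.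

On the barrier, the computed result is that going from the hydrogen member to the amino member lowers the barrier in electronic energy at B3LYP-D3/TZVP in the gas phase (above the reactant as the data set optimised it on its own) by 11.8 kcal/mol, from 59.0 kcal/mol to 47.2 kcal/mol.

Now set the two saddle points side by side. The amino group stands next to C7. The bond to ask about is C9-C7: C9-C7 at the transition state of the hydrogen member, 2.20 Å, is shorter than that bond at the transition state of the amino member, 2.24 Å. On the position of each saddle point between its two sides, the transition state is central in both members.

That leaves the product side, where the reaction energy in electronic energy at B3LYP-D3/TZVP in the gas phase (between the molecules of the two sides, each as the data set optimised it on its own) for the amino member, 10.6 kcal/mol, is lower than that for the hydrogen member, 22.9 kcal/mol.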